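`C[C:5]1=[N:3][C@H:7](C)[CH2:6]1`

A: The reactant is a four-membered ring. A methyl group sits on C5, and C5 is doubly bonded to N3. C7 carries a second methyl group and one hydrogen. C6 is a methylene between C5 and C7. The step as drawn is `C[C:5]1=[N:3][C@H:7](C)[CH2:6]1>>C[C:5](/[N:3]=[CH:7]/C)=[CH2:6]`.

B: Which bonds have to change?

A: C6-C7 breaks. C6-C5 rises to a double bond, N3-C7 rises to a double bond, and C5-N3 drops to a single bond. In the open chain, C5 keeps its methyl group, and C7 keeps its methyl group and its hydrogen.

B: The step drawn here, read from left to right, is a four-electron ring opening of a 1-azetine.

A: How high is the saddle point above the ring? And is "the barrier" one number, or does it move with the level and the medium?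

B: Start with a convention. What follows is electronic energy at ωB97M-V/def2-TZVP on geometries from B3LYP-D3(BJ)/def2-SVP in the gas phase wherever nothing else is named, with each barrier counted from the reactant at its lowest located minimum.

A: On that footing, the ring opening has a barrier in electronic energy above the reactant at its lowest located minimum at ωB97M-V/def2-TZVP//B3LYP-D3(BJ)/def2-SVP in the gas phase that comes to 36.0 kcal/mol.

B: Same structures, other levels: what does each give?

A: Keeping the structures of the saddle point and of the minima on both sides as B3LYP-D3(BJ)/def2-SVP gave them, the barrier in electronic energy above the reactant at its lowest located minimum in the gas phase is 33.3 kcal/mol at B3LYP-D3(BJ)/def2-SVP, 35.8 kcal/mol at M06-2X/def2-TZVP, 38.3 kcal/mol at ωB97X-D/def2-SVP, 37.0 kcal/mol at ωB97X-D/def2-TZVP and 36.0 kcal/mol at ωB97M-V/def2-TZVP.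

B: And counted against the level that gave the geometries?

A: In electronic energy in the gas phase, the change from B3LYP-D3(BJ)/def2-SVP to M06-2X/def2-TZVP//B3LYP-D3(BJ)/def2-SVP raises the barrier, counted from the reactant at its lowest located minimum, by 2.5 kcal/mol.

B: What about the other two?

A: In electronic energy in the gas phase, the change from B3LYP-D3(BJ)/def2-SVP to ωB97X-D/def2-SVP//B3LYP-D3(BJ)/def2-SVP raises the barrier, counted from the reactant at its lowest located minimum, by 5.0 kcal/mol. Beside it, in electronic energy in the gas phase, the change from B3LYP-D3(BJ)/def2-SVP to ωB97X-D/def2-TZVP//B3LYP-D3(BJ)/def2-SVP raises the barrier, counted from the reactant at its lowest located minimum, by 3.7 kcal/mol.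

B: What does a continuum medium do to the barrier?

A: Take one solvent first, in two continuum models. Going from the gas phase to a conductor-like polarizable continuum model of acetonitrile at B3LYP-D3(BJ)/def2-SVP, in electronic energy, moves the barrier, counted from the reactant at its lowest located minimum, by 0.5 kcal/mol, which counts as about the same. Going from the gas phase to the SMD (solvation model based on density) continuum model of acetonitrile at B3LYP-D3(BJ)/def2-SVP, in electronic energy, raises the barrier, counted from the reactant at its lowest located minimum, by 1.3 kcal/mol.

B: And the second solvent?

A: Going from the gas phase to a conductor-like polarizable continuum model of toluene at B3LYP-D3(BJ)/def2-SVP, in electronic energy, moves the barrier, counted from the reactant at its lowest located minimum, by 0.2 kcal/mol, which counts as about the same. Going from the gas phase to the SMD (solvation model based on density) continuum model of toluene at B3LYP-D3(BJ)/def2-SVP, in electronic energy, moves the barrier, counted from the reactant at its lowest located minimum, by 0.9 kcal/mol, which counts as about the same.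

B: Where does the step lead, once the ring is open?

A: The path ends at the open chain `C=C(C)/N=C/C`. The ring opening has a -5.6 kcal/mol reaction energy in electronic energy between the minima at the two ends of the path at B3LYP-D3(BJ)/def2-SVP in the gas phase.

B: The same path has a -2.0 kcal/mol reaction energy in electronic energy between the minima at the two ends of the path at ωB97M-V/def2-TZVP//B3LYP-D3(BJ)/def2-SVP in the gas phase.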